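Let us start with what the forecaster has in front of it and what is hidden from it. It sees the drawn reactant `[H]/[N:8]=[CH:4]/[C:5]1(C)C(C)(C)N=[CH:7]1`, the drawn product `CC1(C)N=[CH:7][NH:8][CH:4]=[C:5]1C`, the list of bonds that change, and the question. It sees no energy, no distance and no frequency.

We can read the same drawing ourselves. The reactant has a ring of four atoms, and C5 and C7 are neighbours in it. C5 also carries a methyl group and the exocyclic C4, which is doubly bonded to N8. In the product C7 sits on N8, and the ring as drawn has six atoms. So N8-C7 forms and C5-C7 breaks. On paper C5-C4 rises to a double bond and N8-C4 drops to a single bond. The hydrogen on N8 stays where it is.

Now the reasoning from the structures alone. The forecaster pictured C7 migrating from C5 to N8 across the three-atom unit in one passage. It reasoned that the lone pair on N8 could build the new bond while an ordinary sigma bond of the small ring gives way. It thought that opening the small ring and gaining a conjugated larger ring should push the step forward. The forecaster argued that cleaving a carbon-carbon sigma bond with only some help from nitrogen should still cost energy, and that bridging the two ends should add to the cost. From this it guessed its barrier. For the geometry it expected the breaking bond to be stretched, and it expected the forming bond to be the longer of the two. It judged that both partial bonds would be developed at the top, so the transition state should be central.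

We turn to the calculation, geometry to begin with. At the saddle point the reacting atoms C5, C4, N8 and C7 make a ring of four atoms, and the mode that carries the system across has a single imaginary frequency of 677i cm-1. The optimised structure has N8-C7 at 1.89 Å at the transition state. On that distance, the forecast of 2.25 Å for N8-C7 is 0.36 Å longer than the calculated value. The other contact of C7 comes out as C5-C7 at 2.10 Å. The forecast of 2.05 Å for C5-C7 is 0.05 Å shorter than the calculated value and counts as a hit. The guess that the forming bond would be the longer of the two does not hold: N8-C7 is the shorter.

How much does it cost to get there? A word on bookkeeping: barriers are counted from the minimum at the reactant end of the path; unless something else is named they are given in electronic energy, in the gas phase, at ωB97M-V/def2-TZVP//B3LYP-D3(BJ)/def2-SVP. The climb in the calculation is a barrier in electronic energy above the minimum at the reactant end of the path at ωB97M-V/def2-TZVP//B3LYP-D3(BJ)/def2-SVP in the gas phase that comes to 64.8 kcal/mol. For this height, the blind forecast of 33.0 kcal/mol for the barrier in electronic energy above the minimum at the reactant end of the path at ωB97M-V/def2-TZVP//B3LYP-D3(BJ)/def2-SVP in the gas phase lies 31.8 kcal/mol under the calculated value. Beyond the saddle point lies a reaction energy of -29.0 kcal/mol in electronic energy between the minima at the two ends of the path at ωB97M-V/def2-TZVP//B3LYP-D3(BJ)/def2-SVP in the gas phase.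

What remains is where along the change of bonding the saddle point sits. For the vocabulary, by bond order is meant the Wiberg bond order in the IAO basis, by charge the IAO charge, at B3LYP-D3(BJ)/def2-SVP. We find an N8-C7 bond order of 0.50 at the transition state and a C5-C7 bond order of 0.47. In the flanking unit the computed structure shows a C5-C4 bond order of 1.25 and an N8-C4 bond order of 1.65. Put as progress, the two forming and breaking bonds have made 49% of their change in bond order on average. Concerning the position of the saddle point, the blind forecast that the transition state would be central holds: the transition state is central.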